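Drawn as `CC(=O)OCc1cccc(-[n:1]2[n:6][c:2](C)[o:9][c:7]2=O)c1>>CC(=O)OCc1cccc([N-:1][N+:6]#[C:2]C)c1.O=[C:7]=[O:9]`, the reactant carries a substituted phenyl group on N1 and a methyl group on C2, and C7 bears an exocyclic carbonyl oxygen. As drawn, from left to right, this step is a loss of carbon dioxide from a 1,3,4-oxadiazol-2(3H)-one to a nitrile imine.

The heterocycle of the reactant is a five-membered ring of two adjacent nitrogens, two carbons and one oxygen. Within it, N1 is bonded to N6 and C7, N6 is doubly bonded to C2, and O9 links C2 to C7. The phenyl ring on N1 has an acetoxymethyl group in the meta position, a methylene carbon joined through oxygen to an acetyl group. No atom of the reactant has a formal charge.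

The product side holds two molecules. One is the open-chain nitrile imine `C[C:2]#[N+:6][N-:1]c1cccc(COC(C)=O)c1`, in which N1 is bonded to N6 and to the phenyl carbon and has a formal negative charge, while N6 has a formal positive charge. In this molecule, C2 has two neighbours, N6 and the methyl carbon. The other product is carbon dioxide, `O=[C:7]=[O:9]`, with C7 between O9 and the exocyclic oxygen of the reactant.

Two bonds break, C2-O9 and N1-C7, and each is a bond of the ring. No new bond joins two atoms that are apart in the reactant. C7-O9 rises to a double bond. C2-N6, drawn double in the ring, is drawn triple in the nitrile imine.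

One set of geometries, optimised at B3LYP-D3(BJ)/def2-SVP, serves both levels; electronic energies in the gas phase are used throughout; by reaction energy is meant the difference between the separate, relaxed molecules of the two sides. The reaction energy of this step is 45.3 kcal/mol at B3LYP-D3(BJ)/def2-SVP, 49.5 kcal/mol at ωB97M-V/def2-TZVP, a shift of +4.2 kcal/mol. Over 111 counted steps of this class, the median shift is +4.0 kcal/mol, with eight of ten between +3.3 kcal/mol and +4.9 kcal/mol; this step, one of those counted, lies inside that span. As to a further step of the class, the estimate of the reaction energy at ωB97M-V/def2-TZVP is the value at B3LYP-D3(BJ)/def2-SVP plus 4.0 kcal/mol, allowing 0.9 kcal/mol (how far that span reaches from its median); what the margin covers is the shift's spread among the counted steps, not the error of either level. This step by the rule: 45.3 kcal/mol plus 4.0 kcal/mol comes to 49.3 kcal/mol; at ωB97M-V/def2-TZVP the calculation gives 49.5 kcal/mol, a gap of 0.2 kcal/mol, inside the margin.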